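`C[CH2:6][OH:1].FC(F)(F)[C:4](c1ccncc1)=[O:9]>>C[CH:6]=[O:1].FC(F)(F)[C@@H:4](c1ccncc1)[OH:9]`

`C[CH2:6][OH:1].FC(F)(F)[C:4](C1OCCO1)=[O:9]>>C[CH:6]=[O:1].FC(F)(F)[C@H:4](C1OCCO1)[OH:9]`

Read from left to right, both reactions drawn here are of one class: each is an uncatalysed transfer of two hydrogens from an alcohol to a carbonyl group.

The single change between the two drawings is the group on C4: a pyridine ring joined through one of its carbons in the 4-pyridyl member, a 1,3-dioxolane ring in the 1,3-dioxolan-2-yl member. C4 is the carbonyl carbon of the ketone, and it gains a bond to the former H6. The changed group sits directly on that reacting atom. The ring of the 4-pyridyl member has six atoms, five carbons and one nitrogen. Its link to the ketone starts at the carbon opposite that nitrogen. The ring of the 1,3-dioxolan-2-yl member has five atoms, three carbons and two oxygens. Its link to the ketone starts at the carbon between those two oxygens.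

The rest of the drawing is the same in both. C4 also carries a trifluoromethyl group, and O9 is the carbonyl oxygen. The partner is ethanol: O1 is its hydroxyl oxygen and carries H1, and C6 is the carbon bonded to O1 and carries H6. Two bonds form, H6-C4 and H1-O9. Two bonds break, H6-C6 and O1-H1. C6-O1 rises to a double bond, and C4-O9 drops to a single bond. The products are acetaldehyde and a secondary alcohol, whose carbon C4 bears the former H6, the hydroxyl oxygen O9, the trifluoromethyl group and the changed group.

Two barriers that lie 1.0 kcal/mol or less apart count as too close to call; both members' barriers are counted from the separated molecules; the kind of energy and the level stay the same throughout: electronic energy, at B3LYP-D3(BJ)/def2-SVP; both media use one set of geometries, optimised in the gas phase.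

In the gas phase one finds a barrier of 16.1 kcal/mol for the 4-pyridyl member and of 10.0 kcal/mol for the 1,3-dioxolan-2-yl member; between the two lies a gap of 6.1 kcal/mol, the 1,3-dioxolan-2-yl member being the lower.

In a conductor-like polarizable continuum model of acetonitrile, the 4-pyridyl member has a barrier of 17.7 kcal/mol and the 1,3-dioxolan-2-yl member one of 12.3 kcal/mol, a gap of 5.4 kcal/mol with the 1,3-dioxolan-2-yl member as the lower.

The barriers move by +1.6 kcal/mol for the 4-pyridyl member and by +2.3 kcal/mol for the 1,3-dioxolan-2-yl member between the gas phase and the conductor-like model of acetonitrile; the gap, the 1,3-dioxolan-2-yl member's barrier less the 4-pyridyl member's, goes from -6.1 kcal/mol to -5.4 kcal/mol: a move of 0.7 kcal/mol.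

For the 251 pairs counted in this class, which 227 reactions make up, the sizes of the moves have these medians: 2.4 kcal/mol for a barrier, 0.4 kcal/mol for a gap; for eight of ten gaps the move is 0.9 kcal/mol or less; the order that is called in the gas phase, in 135 pairs, stands in the conductor-like model of acetonitrile in 110, is turned round in none and is too close to call in 25; the count takes in this pair too.

As for a further pair of this class, the gap in the gas phase stands for the gap in the conductor-like model of acetonitrile, give or take 0.9 kcal/mol in eight cases of ten; a barrier by itself moves by 2.4 kcal/mol in the median, at least twice as far as a gap (0.4 kcal/mol); how true the continuum model is lies outside these numbers.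

Here the gap moves by 0.7 kcal/mol, which is within the allowance of 0.9 kcal/mol; the pair's order holds: the 1,3-dioxolan-2-yl member has the lower barrier in the gas phase and in the conductor-like model of acetonitrile.

How often such an estimate holds was counted on some computed cases of the class; for further cases it may hold less often.

Outside that comparison, on the same geometries, the more reliable ωB97M-V/def2-TZVP gives gas-phase barriers of 25.0 kcal/mol for the 4-pyridyl member and 20.1 kcal/mol for the 1,3-dioxolan-2-yl member.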